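`c1ccc([C:7]#[N+:6][CH2-:5])cc1.N#CC[N:3]=[CH2:1]`

A phenyl ring sits on C7 of the nitrile ylide, and a cyanomethyl group sits on N3 of the imine: `c1ccc([C:7]#[N+:6][CH2-:5])cc1.N#CC[N:3]=[CH2:1]>>N#CC[N:3]1[CH2:5][N:6]=[C:7](c2ccccc2)[CH2:1]1`. As drawn, from left to right, this step is a 1,3-dipolar cycloaddition of a nitrile ylide to an imine.

Left side, one partner: the ylide `[CH2-:5][N+:6]#[C:7]c1ccccc1`, a chain of three atoms, C7, N6 and C5. C7 carries the phenyl ring and no hydrogen, and a triple bond joins it to N6. N6 has the formal positive charge. C5 is a methylene end with the formal negative charge. Left side, other partner: the imine `[CH2:1]=[N:3]CC#N`, where a double bond joins its methylene end, C1, to N3. Right side: one neutral molecule, `N#CC[N:3]1[CH2:5][N:6]=[C:7](c2ccccc2)[CH2:1]1`, which holds a five-membered ring of three carbons and two nitrogens. Two new bonds: C7-C1 forms between the phenyl-bearing carbon of the ylide and the methylene carbon of the imine, and C5-N3 forms between the methylene carbon of the ylide and the imine nitrogen. No bond is gone outright. C1-N3 drops to a single bond. The triple bond of the ylide is drawn as a double bond on the product side, and the two formal charges are gone. In the product, N3 carries three carbons: C1, C5 and the cyanomethyl carbon.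

The energies are electronic, in the gas phase; both levels are run on one set of geometries, from B3LYP-D3(BJ)/def2-SVP; each reaction energy is taken between the separate, relaxed molecules of the two sides. At B3LYP-D3(BJ)/def2-SVP this step's reaction energy is -66.4 kcal/mol; at B3LYP-D3(BJ)/def2-TZVP it is -60.5 kcal/mol, a shift of +5.9 kcal/mol. Within the class, over 45 counted steps, shifts run from +5.2 kcal/mol to +7.0 kcal/mol in eight cases of ten, with a median of +5.9 kcal/mol; this step, one of those counted, lies inside that span. With a further step of this class in hand, add 5.9 kcal/mol to the value at B3LYP-D3(BJ)/def2-SVP, and the result estimates its reaction energy at B3LYP-D3(BJ)/def2-TZVP, give or take 1.1 kcal/mol (how far the span above reaches from its median); such a margin covers the move from one level to the other and says nothing of the error left at the second. On this step -66.4 kcal/mol plus 5.9 kcal/mol gives -60.5 kcal/mol, which is the value computed at B3LYP-D3(BJ)/def2-TZVP to the tenth. This step's reaction energy is better taken from ωB97M-V/def2-TZVP, which on the same geometries gives -70.9 kcal/mol.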